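`COCC(=O)[N:8]=[S@:4](C)[CH2:3][CH:6]=[C:7](C)C`

Note to self, groups at the reacting atoms as drawn: N8 carries a methoxyacetyl group, S4 a methyl group, C7 two methyl groups, and C3 is a methylene, all in `COCC(=O)[N:8]=[S@:4](C)[CH2:3][CH:6]=[C:7](C)C>>COCC(=O)[N:8]([S:4]C)[C:7](C)(C)[CH:6]=[CH2:3]`.

As drawn, from left to right, this step is a [2,3] rearrangement of an allyl sulfilimine to an N-allyl sulfenamide.

The left side is a neutral sulfilimine, with nitrogen and sulfur drawn joined by a double bond. From S4 the allyl chain runs through C3 to C6, and C6 is double-bonded to C7. The stereo mark at S4 belongs to the left side alone; on the right, C7 with its two methyl groups is no stereocentre either. The right side is a sulfenamide in which N8 bears the acyl group, the methylthio group and the tertiary carbon C7.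

C7-N8 is the new bond, and it puts the nitrogen on the end of the chain that was the alkene carbon with the methyl groups. C3-S4 breaks, which takes the sulfur off the methylene end. Inside the chain, C7-C6 drops to a single bond and C6-C3 rises to a double bond. C3 ends up as a terminal methylene, and C6 as the inner carbon of a vinyl group on C7. The bond between nitrogen and sulfur is drawn single on the right.

Everything here is at B3LYP-D3(BJ)/def2-SVP in the gas phase, the geometries and harmonic frequencies too; the two reaction energies told here are taken between the reactant and the product, each at its lowest located minimum, as the product side's energy less the reactant side's; in this class one molecule becomes another.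

This step's reaction energy: -16.2 kcal/mol in electronic energy, -15.6 kcal/mol with zero-point energy; the correction is +0.6 kcal/mol.

The correction is a change in zero-point energy, the energy that every vibration keeps even at absolute zero: no molecule is gained or lost here, so the correction reflects stiffer or softer vibrations, not more or fewer of them.

For the 17,607 computed steps of whatever class in which one molecule becomes another, the largest with 26 non-hydrogen atoms, the correction has a median of 0.0 kcal/mol, and four in five lie between -0.9 kcal/mol and +1.9 kcal/mol; where no class is known, the rule by the count of molecules adds nothing to the electronic reaction energy; keep a margin of 1.9 kcal/mol.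

Among 70 counted steps of this class the median correction is +1.1 kcal/mol; +0.6 kcal/mol to +1.3 kcal/mol holds four in five; this step lies at the lower end of that range.

For a further step of the class: add 1.1 kcal/mol to its electronic reaction energy to obtain the one with zero-point energy; margin 0.5 kcal/mol (how far that range reaches from its median: at least four in five of the counted steps stay within that margin); what the margin covers is the correction's spread, not the error of a reaction energy.

This step by the count of molecules: -16.2 kcal/mol unchanged, against -15.6 kcal/mol from the calculation, a gap of 0.6 kcal/mol, inside the count's margin of 1.9 kcal/mol.

The class's rule, worked likewise: -16.2 kcal/mol plus 1.1 kcal/mol gives -15.1 kcal/mol, and that lies 0.5 kcal/mol from the computed -15.6 kcal/mol, inside the class's margin of 0.5 kcal/mol; the nearer estimate is the class's.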